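`Cl[C:8]([CH:2]=[CH2:4])=[CH2:3].CS[C:1]1=[CH:5]C(=O)C=CC1=O`

How high is the barrier of the step below at each level of theory used, and how far does each value differ from that at the level where the geometries were optimised?

The ring of reacting atoms at the saddle point has six atoms, C1, C5, C4, C2, C8 and C3, and the step as drawn is `Cl[C:8]([CH:2]=[CH2:4])=[CH2:3].CS[C:1]1=[CH:5]C(=O)C=CC1=O>>CS[C@@:1]12C(=O)C=CC(=O)[C@@H:5]1[CH2:4][CH:2]=[C:8](Cl)[CH2:3]2`. As drawn, from left to right, this step is a Diels-Alder reaction. C3 and C4 are the two methylene ends of `[CH2:4]=[CH:2][C:8](=[CH2:3])Cl`, and C8 carries the chlorine atom. C1 and C5 are joined by the ring double bond of `CS[C:1]1=[CH:5]C(=O)C=CC1=O`, and C1 carries the methylthio group. In the drawing, C4-C5 and C3-C1 are the two new bonds. C2-C8 rises to a double bond, while C4-C2, C8-C3 and C5-C1 each drop to a single bond. The saddle point is endo.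

The saddle point and the minima on both sides were optimised at B3LYP-D3(BJ)/def2-SVP, and every other level is a single point on those geometries. What does each level give for the barrier, and what for the reaction energy? How far does each barrier stand from the value at the level of the geometries?

Here the level is B3LYP-D3(BJ)/def2-SVP in the gas phase, energies are told in electronic energy and a barrier is measured from the separated molecules, save where something else is named. The starting value for this step is a barrier of 7.0 kcal/mol in electronic energy above the separated molecules at B3LYP-D3(BJ)/def2-SVP in the gas phase. The single points open with a barrier of 21.2 kcal/mol in electronic energy above the separated molecules at B3LYP/6-31G(d)//B3LYP-D3(BJ)/def2-SVP in the gas phase. Next comes a barrier of 7.0 kcal/mol in electronic energy above the separated molecules at B3LYP-D3(BJ)/6-31G(d)//B3LYP-D3(BJ)/def2-SVP in the gas phase. Another single point yields a barrier of 11.2 kcal/mol in electronic energy above the separated molecules at B3LYP-D3(BJ)/def2-TZVP//B3LYP-D3(BJ)/def2-SVP in the gas phase. The calculation then gives a barrier of 10.7 kcal/mol in electronic energy above the separated molecules at M06-2X/6-31G(d)//B3LYP-D3(BJ)/def2-SVP in the gas phase. The series of barriers closes with a barrier of 11.3 kcal/mol in electronic energy above the separated molecules at ωB97X-D/def2-SVP//B3LYP-D3(BJ)/def2-SVP in the gas phase.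

Now the reaction energies, in the same order. The series starts from a reaction energy of -42.8 kcal/mol in electronic energy between the separate, relaxed molecules of the two sides at B3LYP-D3(BJ)/def2-SVP in the gas phase. The single points open with a reaction energy of -29.7 kcal/mol in electronic energy between the separate, relaxed molecules of the two sides at B3LYP/6-31G(d)//B3LYP-D3(BJ)/def2-SVP in the gas phase. Next comes a reaction energy of -42.0 kcal/mol in electronic energy between the separate, relaxed molecules of the two sides at B3LYP-D3(BJ)/6-31G(d)//B3LYP-D3(BJ)/def2-SVP in the gas phase. Another single point yields a reaction energy of -34.4 kcal/mol in electronic energy between the separate, relaxed molecules of the two sides at B3LYP-D3(BJ)/def2-TZVP//B3LYP-D3(BJ)/def2-SVP in the gas phase. After that stands a reaction energy of -48.1 kcal/mol in electronic energy between the separate, relaxed molecules of the two sides at M06-2X/6-31G(d)//B3LYP-D3(BJ)/def2-SVP in the gas phase. The series closes with a reaction energy of -51.1 kcal/mol in electronic energy between the separate, relaxed molecules of the two sides at ωB97X-D/def2-SVP//B3LYP-D3(BJ)/def2-SVP in the gas phase.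

What remains is the distance of each barrier from the starting value, again in the same order. To begin, set against B3LYP-D3(BJ)/def2-SVP, B3LYP/6-31G(d)//B3LYP-D3(BJ)/def2-SVP raises the barrier, counted from the separated molecules, by 14.2 kcal/mol; both barriers are in electronic energy in the gas phase. For the next single point, set against B3LYP-D3(BJ)/def2-SVP, B3LYP-D3(BJ)/6-31G(d)//B3LYP-D3(BJ)/def2-SVP moves the barrier, counted from the separated molecules, by 0.0 kcal/mol: the two values count as about the same; both barriers are in electronic energy in the gas phase. Moving on, set against B3LYP-D3(BJ)/def2-SVP, B3LYP-D3(BJ)/def2-TZVP//B3LYP-D3(BJ)/def2-SVP raises the barrier, counted from the separated molecules, by 4.2 kcal/mol; both barriers are in electronic energy in the gas phase. Then, set against B3LYP-D3(BJ)/def2-SVP, M06-2X/6-31G(d)//B3LYP-D3(BJ)/def2-SVP raises the barrier, counted from the separated molecules, by 3.7 kcal/mol; both barriers are in electronic energy in the gas phase. Finally, set against B3LYP-D3(BJ)/def2-SVP, ωB97X-D/def2-SVP//B3LYP-D3(BJ)/def2-SVP raises the barrier, counted from the separated molecules, by 4.3 kcal/mol; both barriers are in electronic energy in the gas phase. Outside that comparison, ωB97M-V/def2-TZVP, which benchmarks usually find more accurate, gives this step a barrier of 14.2 kcal/mol and a reaction energy of -45.3 kcal/mol on the same geometries.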